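The ring of atoms in which the bonds change at the saddle point of `Br[C:4]([CH:9]=[CH2:8])=[CH2:6].N#Cc1ccc(C[CH:7]=[O:1])cc1>>N#Cc1ccc(C[C@H:7]2[CH2:6][C:4](Br)=[CH:9][CH2:8][O:1]2)cc1` has six members, C6, C4, C9, C8, O1 and C7, and the calculation finds this saddle point to be exo. As drawn, from left to right, this step is a hetero-Diels-Alder reaction of a diene with a heterodienophile.

The structures state what has to happen. In the first molecule, C4 carries the bromine and stands between the methylene end C6 and C9, whose own methylene end is C8. In the second molecule, the aldehyde carbon C7 is double-bonded to O1 and carries a methylene link to a benzene ring with a cyano group. C6-C7 forms, and C8-O1 forms. C7-O1 drops to a single bond, C6-C4 drops to a single bond, and C9-C8 drops to a single bond, while C4-C9 rises to a double bond. The bromine stays on C4.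

Two matters are open. How high does the saddle point stand above the two molecules, and how far does that number differ from one level to another? What energy does the whole step release at each of them?

The saddle point and the minima on both sides were optimised at B3LYP-D3(BJ)/def2-SVP, and each further level named below is a single point on those structures. The setting, unless another is named: electronic energy, B3LYP-D3(BJ)/def2-SVP, the gas phase, with a barrier measured from the separated molecules. The geometry's own level yields a barrier of 17.0 kcal/mol above the separated molecules, in electronic energy at B3LYP-D3(BJ)/def2-SVP in the gas phase. For the whole step it yields a reaction energy of -30.4 kcal/mol between the separate, relaxed molecules of the two sides, in electronic energy at B3LYP-D3(BJ)/def2-SVP in the gas phase.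

The next level retains the functional of the geometry and changes the basis set. Here the saddle point lies at a barrier of 20.9 kcal/mol above the separated molecules, in electronic energy at B3LYP-D3(BJ)/def2-TZVP//B3LYP-D3(BJ)/def2-SVP in the gas phase. The step as a whole comes to a reaction energy of -23.4 kcal/mol between the separate, relaxed molecules of the two sides, in electronic energy at B3LYP-D3(BJ)/def2-TZVP//B3LYP-D3(BJ)/def2-SVP in the gas phase. With B3LYP-D3(BJ)/def2-SVP as the reference, B3LYP-D3(BJ)/def2-TZVP//B3LYP-D3(BJ)/def2-SVP gives a barrier, counted from the separated molecules, that is 3.9 kcal/mol higher, in electronic energy in the gas phase.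

A second functional enters with ωB97X-D/def2-SVP, which uses the basis set of the geometry. The saddle point now has a barrier of 20.3 kcal/mol above the separated molecules, in electronic energy at ωB97X-D/def2-SVP//B3LYP-D3(BJ)/def2-SVP in the gas phase. Across the step stands a reaction energy of -36.1 kcal/mol between the separate, relaxed molecules of the two sides, in electronic energy at ωB97X-D/def2-SVP//B3LYP-D3(BJ)/def2-SVP in the gas phase. With B3LYP-D3(BJ)/def2-SVP as the reference, ωB97X-D/def2-SVP//B3LYP-D3(BJ)/def2-SVP gives a barrier, counted from the separated molecules, that is 3.3 kcal/mol higher, in electronic energy in the gas phase.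

That functional returns next, with the basis set of the second level above. The saddle point has a barrier of 23.7 kcal/mol above the separated molecules, in electronic energy at ωB97X-D/def2-TZVP//B3LYP-D3(BJ)/def2-SVP in the gas phase. Across the step stands a reaction energy of -29.8 kcal/mol between the separate, relaxed molecules of the two sides, in electronic energy at ωB97X-D/def2-TZVP//B3LYP-D3(BJ)/def2-SVP in the gas phase. With B3LYP-D3(BJ)/def2-SVP as the reference, ωB97X-D/def2-TZVP//B3LYP-D3(BJ)/def2-SVP gives a barrier, counted from the separated molecules, that is 6.7 kcal/mol higher, in electronic energy in the gas phase.

A third functional comes with a different basis set in M06-2X/6-31G(d). For the saddle point this means a barrier of 19.4 kcal/mol above the separated molecules, in electronic energy at M06-2X/6-31G(d)//B3LYP-D3(BJ)/def2-SVP in the gas phase. For the step it means a reaction energy of -36.5 kcal/mol between the separate, relaxed molecules of the two sides, in electronic energy at M06-2X/6-31G(d)//B3LYP-D3(BJ)/def2-SVP in the gas phase. With B3LYP-D3(BJ)/def2-SVP as the reference, M06-2X/6-31G(d)//B3LYP-D3(BJ)/def2-SVP gives a barrier, counted from the separated molecules, that is 2.4 kcal/mol higher, in electronic energy in the gas phase.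

The remaining level, ωB97M-V/def2-TZVP, brings a fourth functional. The saddle point has a barrier of 23.1 kcal/mol above the separated molecules, in electronic energy at ωB97M-V/def2-TZVP//B3LYP-D3(BJ)/def2-SVP in the gas phase. The step comes to a reaction energy of -30.4 kcal/mol between the separate, relaxed molecules of the two sides, in electronic energy at ωB97M-V/def2-TZVP//B3LYP-D3(BJ)/def2-SVP in the gas phase. With B3LYP-D3(BJ)/def2-SVP as the reference, ωB97M-V/def2-TZVP//B3LYP-D3(BJ)/def2-SVP gives a barrier, counted from the separated molecules, that is 6.1 kcal/mol higher, in electronic energy in the gas phase.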